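`[CH2:5]=[N+:8]=[N-:4].COC(=O)[CH:3]=[C:9](C)C>>COC(=O)[C@H:3]1[N:4]=[N:8][CH2:5][C:9]1(C)C`

`[CH2:5]=[N+:8]=[N-:4].C[C:9](C)=[CH:3]C=O>>C[C:9]1(C)[CH2:5][N:8]=[N:4][C@@H:3]1C=O`

As drawn, from left to right, either reaction is a 1,3-dipolar cycloaddition of a diazo compound to an alkene.

The single change between the two structures is the group on C3: the methoxycarbonyl member carries a methyl ester there, the formyl member an aldehyde. The rest of the two drawings is the same. The reagent in both members is diazomethane, a chain of three atoms with the carbon C5 at one end, N8 in the middle with the formal positive charge, and N4 at the other end with the formal negative charge. The partner in each member is an alkene: C9 holds two methyl groups, and C3 holds one hydrogen and the changed group. Two bonds form: C5-C9 joins the diazo carbon to the alkene carbon with the two methyl groups, and N4-C3 joins the end nitrogen to the other alkene carbon. No bond breaks outright. C5-N8 drops to a single bond, and C9-C3 drops to a single bond. C3 is one end of the new bond N4-C3, so the changed group stands directly on an atom that forms a bond. Each product is a ring of five atoms, C3, N4, N8, C5 and C9, with a double bond between N4 and N8; the ester or the aldehyde stays outside the ring on C3.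

At 1.0 kcal/mol or less a gap counts as too close to call; all barriers here are electronic energies in the gas phase; both levels are asked on one set of geometries, optimised at B3LYP-D3(BJ)/def2-SVP; the zero of both barriers is the separated molecules. At M06-2X/def2-TZVP the barrier is 16.4 kcal/mol for the methoxycarbonyl member and 14.1 kcal/mol for the formyl member: the formyl member has the lower one, by 2.3 kcal/mol. For the methoxycarbonyl member the barrier at ωB97M-V/def2-TZVP is 15.3 kcal/mol, for the formyl member it is 13.4 kcal/mol: the two lie 1.9 kcal/mol apart, and the formyl member has the lower barrier. Set against M06-2X/def2-TZVP, ωB97M-V/def2-TZVP moves the methoxycarbonyl member's barrier by -1.1 kcal/mol and the formyl member's by -0.7 kcal/mol: the gap (the formyl member's barrier less the methoxycarbonyl member's) goes from -2.3 kcal/mol to -1.9 kcal/mol and so moves by 0.4 kcal/mol. Among 131 counted pairs that 148 reactions of the class form, the sizes of the moves have these medians: 1.2 kcal/mol for a barrier, 0.3 kcal/mol for a gap; for eight of ten gaps the move is 0.6 kcal/mol or less; of the 109 pairs whose gap is called at M06-2X/def2-TZVP, the order is kept at ωB97M-V/def2-TZVP by 108, turned round by none and too close to call for 1; this pair is one of those counted. If a further pair of this class is in question, carry the gap over from M06-2X/def2-TZVP to ωB97M-V/def2-TZVP unchanged and allow 0.6 kcal/mol, which covers eight cases of ten; a single barrier is another matter: its median move, 1.2 kcal/mol, is at least twice the gap's, 0.3 kcal/mol; what is counted is how the change of level carries through a pair, not the error of either level. This pair's own move of the gap, 0.4 kcal/mol, lies within the 0.6 kcal/mol of eight in ten; the pair's order holds: the formyl member has the lower barrier at M06-2X/def2-TZVP and at ωB97M-V/def2-TZVP.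

How often such an estimate holds was counted on some computed cases of the class; for further cases it may hold less often.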